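`CC(NO)N[CH2:5][CH2:6][NH2:2]`

What does the barrier of this step come to in each of two calculations on one set of geometries, where does the step stand among its like, and what allowance does a next step of its class need? C6 carries the primary amino group at N2 and two hydrogens, one of them H6, and its neighbour C5 carries the secondary amine nitrogen of the chain: `CC(NO)N[CH2:5][CH2:6][NH2:2]>>[NH2+:2]=[CH-:6].CC(NO)N[CH3:5]`. The class of this step gathers steps that start from one molecule, drawn from two public data sets and recomputed alike, in each of which, as here, a carbon-hydrogen bond forms, a carbon-carbon bond breaks, a carbon-hydrogen bond breaks and a carbon-nitrogen single bond becomes a double bond. The class takes in which changing bonds share an atom and leaves out all else in a structure; in size the members go up to 10 non-hydrogen atoms. The reactant is a single open-chain molecule in which the link of C5 and C6 joins the amino group to the secondary amine nitrogen, and that nitrogen is bonded in turn to a carbon bearing a methyl group and a hydroxyamino group. H6 passes from C6 to C5: C6-H6 breaks and C5-H6 forms. C5-C6 breaks in the same step, so the molecule parts in two, and C6-N2 rises to a double bond. At the saddle point C5, C6 and H6 form a ring of three atoms, and N2 lies outside it. In the one-carbon product C6 bears one hydrogen and a negative formal charge, and N2 bears two hydrogens and a positive formal charge. In the other product C5 is a methyl group on the amine nitrogen, with the former H6 as its third hydrogen. Counted from the minimum at the reactant end of the path: electronic energies, gas phase, geometries from B3LYP-D3(BJ)/def2-SVP throughout. +7.7 kcal/mol: by so much this step's barrier moves from B3LYP-D3(BJ)/def2-SVP, 73.2 kcal/mol, to ωB97M-V/def2-TZVP, 80.9 kcal/mol. In its class, 94 steps computed alike, the same change comes to +5.3 kcal/mol in the median and to between +0.8 kcal/mol and +9.3 kcal/mol in eight of ten: this step lies inside that span. For a next step computed alike expect the barrier at ωB97M-V/def2-TZVP within 4.5 kcal/mol of its barrier at B3LYP-D3(BJ)/def2-SVP plus the class's median: of the steps counted, eight of ten or more bear that out. If nothing is added, this step's barrier at B3LYP-D3(BJ)/def2-SVP is 7.7 kcal/mol off the one at ωB97M-V/def2-TZVP; the sum with the median, 78.5 kcal/mol, is 2.4 kcal/mol off, within the allowance. This step is itself among the 94 steps counted.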